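`N#C[C:9]1=[C:4](C2CCCC2)[C@@H:6]2O[C@H:2]1[CH:3]=[CH:5]2`

The forecaster thought of the two substituents before anything else. They stand on the carbon-carbon double bond of the bicyclic reactant, the cyano group on C9 and the cyclopentyl group on C4, in the step as drawn: `N#C[C:9]1=[C:4](C2CCCC2)[C@@H:6]2O[C@H:2]1[CH:3]=[CH:5]2>>N#C[C:9]#[C:4]C1CCCC1.o1[cH:6][cH:5][cH:3][cH:2]1`.

The step drawn here, read from left to right, is a retro-Diels-Alder loss of an alkyne from a 7-oxanorbornadiene to a furan.

What is joined to what? C6 and C2 are the bridgehead carbons, and the ring oxygen links them. C6 also carries C4 and C5, while C2 carries C9 and C3; C3 and C5 share a double bond. The five-membered ring of C2, C3, C5, C6 and the oxygen is the ring that leaves as `[cH:3]1[cH:5][cH:6]o[cH:2]1`, and C9 and C4 leave with their groups as `N#C[C:9]#[C:4]C1CCCC1`. Two bonds break, C6-C4 and C2-C9, and in the drawn product C9 and C4 are joined by a triple bond.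

Would the two bonds stretch equally at the transition state? The forecaster reasoned that charge and radical character at C9 would find support in the cyano group as C2-C9 stretched. It judged the cyclopentyl group on C4 a mild donor. The forecaster expected C6-C4 to stay the shorter of the two, with C2-C9 clearly longer and the shorter one still partly intact.

How high should the barrier be? The forecaster reasoned that the barrier would be set by the two lost sigma bonds against the new alkyne pi bond and the furan ring. It reasoned that the cyano group should ease the fragmentation compared with an unactivated adduct, and that the bridged framework should push it along as well.

Where should the transition state sit along the path? The forecaster judged the step roughly thermoneutral to mildly downhill. It concluded that the transition state should be central.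

Now the calculation, beginning with the bond from C6 to C4. The optimised structures show a C6-C4 distance of 1.56 Å at the reactant end of the path and a C6-C4 distance of 2.00 Å at the transition state. The forecast of 2.08 Å for C6-C4 is 0.08 Å longer than the calculated value and counts as a hit.

The bond on the cyano side is next. On that side the calculation has a C2-C9 distance of 1.57 Å at the reactant end of the path and a C2-C9 distance of 2.31 Å at the transition state. The forecast of 2.30 Å for C2-C9 is 0.01 Å shorter than the calculated value and counts as a hit. Which of the two is stretched further? C2-C9 at the transition state, 2.31 Å, is longer than C6-C4, 2.00 Å.

How high is the climb to that structure? What follows is electronic energy at ωB97M-V/def2-TZVP on geometries from B3LYP-D3(BJ)/def2-SVP in the gas phase wherever nothing else is named, with each barrier counted from the minimum at the reactant end of the path. Keeping the structures of the saddle point and of the minima on both sides as B3LYP-D3(BJ)/def2-SVP gave them, the barrier in electronic energy above the minimum at the reactant end of the path in the gas phase is 31.6 kcal/mol at B3LYP-D3(BJ)/def2-SVP, 32.5 kcal/mol at B3LYP-D3(BJ)/6-31G(d), 34.8 kcal/mol at M06-2X/def2-TZVP, 37.2 kcal/mol at PBE0-D3(BJ)/def2-SVP and 39.1 kcal/mol at ωB97M-V/def2-TZVP. The blind forecast of 28.0 kcal/mol for the barrier in electronic energy above the minimum at the reactant end of the path at ωB97M-V/def2-TZVP//B3LYP-D3(BJ)/def2-SVP in the gas phase lies 11.1 kcal/mol under the calculated value.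

Does a continuum medium shift the climb? Going from the gas phase to a conductor-like polarizable continuum model of acetonitrile at B3LYP-D3(BJ)/def2-SVP, in electronic energy, moves the barrier, counted from the minimum at the reactant end of the path, by 0.5 kcal/mol, which counts as about the same. Going from the gas phase to a conductor-like polarizable continuum model of toluene at B3LYP-D3(BJ)/def2-SVP, in electronic energy, moves the barrier, counted from the minimum at the reactant end of the path, by 0.2 kcal/mol, which counts as about the same.

And the overall balance of the step? The calculation puts it at a reaction energy of 11.8 kcal/mol in electronic energy between the minima at the two ends of the path at ωB97M-V/def2-TZVP//B3LYP-D3(BJ)/def2-SVP in the gas phase. At this level the step is uphill, rather than roughly thermoneutral to mildly downhill as the forecaster had judged.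

What does the transition state look like, then? The path runs in one stage. By bond order is meant the Wiberg bond order in the IAO basis, by charge the IAO charge, at B3LYP-D3(BJ)/def2-SVP. The saddle point shows a C6-C4 bond order of 0.47 at the transition state and a C2-C9 bond order of 0.30. Around the five-membered ring stand a C6-C5 bond order of 1.26, a C3-C2 bond order of 1.33 and a C5-C3 bond order of 1.55. Between the carbons bearing the cyano and cyclopentyl groups stands a C9-C4 bond order of 2.19. C6-C4 has covered 51% of the way to its product bond order, and C2-C9 has covered 68% of the way to its product bond order. At the transition state, C2-C9 is further along than C6-C4. The two breaking bonds have made 60% of their change in bond order on average at the transition state, with a synchronicity of 0.85 at the transition state. The blind forecast that the transition state would be central holds: the transition state is central.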